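Notes to self: what sits where in `C[C:5](=[CH2:8])/[CH:2]=[CH:7]/C.CN(C)C(=O)[C:6]#[CH:1]>>CN(C)C(=O)[C:6]1=[CH:1][CH2:8][C:5](C)=[CH:2][C@@H:7]1C`. On the diene `[CH2:8]=[C:5](C)/[CH:2]=[CH:7]/C`, C5 and C7 each carry a methyl group, C8 is a methylene end and C2 carries one hydrogen; on the alkyne `[CH:1]#[C:6]C(=O)N(C)C`, C6 carries the dimethylamide group and C1 carries one hydrogen.

The step drawn here, read from left to right, is a Diels-Alder reaction with an alkyne as the dienophile. Turning an acyl group about its bond to the alkyne carbon can give more than one saddle point, and only one of them is given here, so its barrier is not shown to be the lowest; a check of eight reactions of amide, aldehyde, trifluoromethyl ketone and diester alkynes (b3lyp-d3bj with def2-svp, up to five starts each) found two to four, the two lowest about the same in height on six, close on two.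

The reactant side is two separate molecules: the open-chain diene, with its double bonds C8-C5 and C2-C7 joined through C5-C2 and the C2-C7 double bond drawn trans, and the alkyne, with its triple bond C1-C6. The product side is one molecule, `C[C:5]1=[CH:2][C@H:7](C)[C:6](C(=O)N(C)C)=[CH:1][CH2:8]1`, a six-membered carbocycle. Two bonds form. C8-C1 joins the methylene end of the diene to the alkyne carbon bearing hydrogen, and C7-C6 joins the methyl-bearing end of the diene to the alkyne carbon bearing the amide. C8-C5 drops to a single bond, and C2-C7 drops to a single bond. C5-C2 rises to a double bond. C1-C6 is drawn triple in the alkyne and double in the ring. In the product, C8 is a ring methylene between the two double bonds, C1-C6 and C5-C2, and C7 links them on the other side. C7 bears hydrogen and methyl, stands next to the amide-bearing C6, and is a stereocentre drawn with one configuration.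

The comparison is of electronic energies in the gas phase; a reaction energy is the difference between the separate, relaxed molecules of the two sides; the geometries come from B3LYP-D3(BJ)/def2-SVP and stay the same at both levels. This step's reaction energy reads -61.1 kcal/mol at M06-2X/def2-TZVP and -64.1 kcal/mol at ωB97M-V/def2-TZVP; that is a shift of -3.0 kcal/mol. Over 393 counted steps of this class, the same change of level shifts the reaction energy by -3.6 kcal/mol in the median, by -4.7 kcal/mol to -2.4 kcal/mol in eight of ten; this step, one of those counted, lies inside that span. Given a further step of the class, take 3.6 kcal/mol off the value at M06-2X/def2-TZVP, and the result estimates that step's reaction energy at ωB97M-V/def2-TZVP, with a margin of 1.2 kcal/mol, as far as that span reaches from the median; the margin is on the shift between the two levels alone, not on how accurate either level is. On this step: -61.1 kcal/mol less 3.6 kcal/mol gives -64.7 kcal/mol, against -64.1 kcal/mol at ωB97M-V/def2-TZVP; the difference, 0.6 kcal/mol, is inside the margin; if the 3.6 kcal/mol is left out, the gap comes to 3.0 kcal/mol.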